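The question is which bonds change in the step `C/[N:3]=[C:4](\C)[O:9][C:8](=O)C1CC1>>C[N:3]([C:4](C)=[O:9])[C:8](=O)C1CC1` and how high its barrier stands in each setting computed.

N3-C8 has to form and O9-C8 has to break. These two bonds share C8, the carbonyl carbon that carries the cyclopropane ring. In the reactant C8 is joined to O9, to its own carbonyl oxygen and to a ring carbon; in the product the same carbon is joined to N3, to that carbonyl oxygen and to that ring carbon. So C8 exchanges one neighbour for another, and the whole cyclopropylcarbonyl group passes from oxygen to nitrogen. The two end atoms of that exchange already belong to one chain: N3 is double-bonded to C4, C4 is single-bonded to O9, and O9 is single-bonded to C8. The group therefore has to cross from O9 to N3 over C4, which stays attached to both and keeps its methyl group.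

The change at C4 comes with that exchange: C4-O9 rises to a double bond and C4-N3 drops to a single bond. The reactant holds one carbonyl group and one carbon-nitrogen double bond; the product holds two carbonyl groups, both on N3, and no carbon-nitrogen double bond. N3 starts with two neighbours, C4 and its methyl carbon, and ends with three, having gained C8. Nothing enters and nothing leaves: reactant and product are isomers, the three-membered ring is untouched, and the carbonyl oxygen on C8 stays where it is. One saddle point connects the two minima, and its height is the question that remains.

Energies are electronic, at B3LYP-D3(BJ)/def2-SVP; the barrier is counted from the minimum at the reactant end of the path; each number in a solvent rests on single points at the gas-phase geometries and is set against the gas phase; 0.5 kcal/mol or less counts as about the same. The calculation finds a barrier of 17.2 kcal/mol in the gas phase for this step. The conductor-like model lowers the barrier by 1.2 kcal/mol in acetonitrile and lowers it by 0.6 kcal/mol in toluene. SMD lowers the barrier by 1.3 kcal/mol in acetonitrile and lowers it by 1.2 kcal/mol in toluene. For toluene SMD leaves the barrier 0.6 kcal/mol below the conductor-like model's, the larger of the two gaps between the models. By charge is meant the IAO charge. The labelled atoms are N3 and C4 of the drawn carbon-nitrogen double bond, O9 linking C4 to C8, and C8 of the carbonyl group on the ring; at them N3-C8 forms, O9-C8 breaks, C4-O9 rises to a double bond and C4-N3 drops to a single bond. Signs aside, the labelled atoms bear about as much charge at the transition state as at the reactant end of the path. Of every 100 steps computed alike whose labelled atoms bear about as much charge, signs aside, at the transition state, acetonitrile in the conductor-like model lowers the barrier in 48, leaves it about the same in 35 and raises it in 17: this step is one of the 48 with the lower barrier; in SMD acetonitrile lowers this step's barrier.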